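The bonds to be made and broken can be read straight off the labelled drawing: `O=[N+]([O-])[C:6](CCC/[CH:5]=[CH:7]/[CH:1]=[CH2:3])=[CH2:2]>>O=[N+]([O-])[C@:6]12CCC[C@@H:5]1[CH:7]=[CH:1][CH2:3][CH2:2]2`. As drawn, from left to right, this step is an intramolecular Diels-Alder reaction.

Two bonds form, both between carbons: C3-C2 and C5-C6. No bond breaks outright. C1-C7 rises to a double bond. C3-C1 drops to a single bond, C7-C5 drops to a single bond, and C2-C6 drops to a single bond.

The starting material `[CH2:3]=[CH:1]/[CH:7]=[CH:5]/CCC[C:6](=[CH2:2])[N+](=O)[O-]` is one open chain that holds both reacting parts. C6 is an alkene carbon that carries the nitro group directly, through nitrogen, and its double bond runs out to C2, a terminal methylene with two hydrogens. The remaining substituent on C6 is a tether of three methylene groups, and that tether ends on C5. C5 is one end of the diene: C5 is double bonded to C7, C7 is singly bonded to C1, and C1 is double bonded to C3, another terminal methylene.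

The groups at the reacting atoms are few. C5 has one hydrogen and the tether, C7 and C1 have one hydrogen each, and C3 has two hydrogens. C6 has the nitro group and the tether, and C2 has hydrogens alone. The tether links C5 to C6, the pair that gets bonded, while C3 and C2 are the two open ends of the chain. The formal charges sit in the nitro group, plus on nitrogen and minus on one oxygen, on both sides of the arrow.

The product `O=[N+]([O-])[C@@:6]12[CH2:2][CH2:3][CH:1]=[CH:7][C@H:5]1CCC2` is a fused bicycle of one six-membered and one five-membered ring. The six-membered ring runs C6, C2, C3, C1, C7, C5 and back to C6, with its one double bond between C7 and C1. The five-membered ring is made of C5, C6 and the three tether methylenes, and the two rings share the new C5-C6 bond. C6 is now a quaternary carbon bearing the nitro group at the ring fusion, C5 beside it holds the ring-fusion hydrogen, and the product is drawn with both centres defined. The shape of the transition state is trans.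

At B3LYP-D3(BJ)/def2-SVP in the gas phase: electronic energies, counted from the minimum at the reactant end of the path; a bond's progress is the share made of its change in Wiberg bond order between the path's two ends. 14.3 kcal/mol up to the saddle point, -34.2 kcal/mol from end to end of the path. The saddle point in numbers: C3-C2 2.21 Å (bond order 0.38) and C5-C6 2.38 Å (bond order 0.22). On the mean the two forming bonds have come 30% of their way at the saddle point; the 166 steps of its class computed alike show a median of 35%, eight of ten between 33% and 38%: this step lies under the lower end of that span. Of these steps the half with a reaction energy of -36.3 kcal/mol or under has its saddle points at a median of 34%, the other half at 37%: in this class the bonds have come less far at the saddle points of the more downhill steps; this step is of the less downhill half. Its class beside two others computed alike, in the order of their median reaction energies; each gives that median and the median of how far the bonds have come at the saddle points: this step's own class, 166 steps: -36.3 kcal/mol, 35%; 68 steps of the kind a [2+2] cycloaddition of two ketenes to a cyclobutane-1,3-dione: -27.8 kcal/mol, 39%; 632 steps of the kind an electrocyclic ring opening of a cyclobutenone to a vinylketene: -1.5 kcal/mol, 59%. A next step of this step's class has 3 points to allow for around the class's median: eight of ten or more of its steps keep within that; less far the more downhill that next step is.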